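Let us start with what is drawn. Our substrate is `C[C:4](=[CH2:2])[O:8][CH2:7]/[CH:1]=[CH:3]/C#N`, and the whole change is `C[C:4](=[CH2:2])[O:8][CH2:7]/[CH:1]=[CH:3]/C#N>>C[C:4]([CH2:2][C@H:3](C#N)[CH:1]=[CH2:7])=[O:8]`. O8 sits in the middle, bonded on one side to C4 and on the other to the methylene C7. C4 carries a methyl group and a double bond to the methylene end C2. C7 is joined to C1, C1 is doubly bonded to C3, and C3 bears the cyano group, trans across that double bond to C7. We count the chain C2, C4, O8, C7, C1, C3: six atoms, whose two ends are both alkene carbons.

In the product `C[C:4]([CH2:2][C@H:3](C#N)[CH:1]=[CH2:7])=[O:8]` we see that C2-C3 forms and O8-C7 breaks. C4-O8 rises to a double bond, giving the ketone, and C7-C1 rises to a double bond, giving the vinyl group. C2-C4 drops to a single bond, and C1-C3 drops to a single bond as well. C3 becomes a stereocentre that keeps its cyano group.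

Now the fork. Both paths change these same six bonds and lead to the same product; the reacting atoms form a ring of six atoms at the transition state, and the paths go by the shape of that ring, chair and boat.

What would one say from the structures alone? The forecaster reasoned that a chair would let the six atoms stagger about the forming and breaking bonds, whereas a boat would eclipse the two ends and would bring the flagpole positions close. It thought that the slim, linear cyano group could find room in the chair away from the methyl group. The forecaster assumed that the cyano group would help both paths about equally, so the difference was expected to be mostly one of ring shape. The forecaster expected that the chair path would have the lower barrier, by a gap that the cyano group's polarising effect might trim somewhat.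

Before any energy goes on the board we fix our convention: unless something else is named, an energy here is an electronic energy at ωB97M-V/def2-TZVP on geometries from B3LYP-D3(BJ)/def2-SVP in the gas phase, and a barrier is counted from the reactant at its lowest located minimum. On the ordering of the two shapes, the blind forecast that the chair path would have the lower barrier holds: the barrier in electronic energy above the reactant at its lowest located minimum at ωB97M-V/def2-TZVP//B3LYP-D3(BJ)/def2-SVP in the gas phase on the chair path, 35.0 kcal/mol, is lower than that on the boat path, 38.3 kcal/mol. For the size of the separation, the blind forecast of 4.0 kcal/mol for the gap by which the chair path would lie below the other, both barriers taken in electronic energy above the reactant at its lowest located minimum at ωB97M-V/def2-TZVP//B3LYP-D3(BJ)/def2-SVP in the gas phase, came out 0.7 kcal/mol too large, which counts as a hit.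

Let us walk each path to its saddle point. The optimised chair structure shows C2-C3 at 2.34 Å and O8-C7 at 1.93 Å at the chair transition state. The boat saddle point has C2-C3 at 2.42 Å and O8-C7 at 1.97 Å at the boat transition state. On where these saddle points lie along the way, the transition state is central in both paths.

Then the verdict from the common zero: the barrier in electronic energy above the reactant at its lowest located minimum at ωB97M-V/def2-TZVP//B3LYP-D3(BJ)/def2-SVP in the gas phase of the boat path lies 3.3 kcal/mol above that of the chair path. In the calculation, the chair path is favoured over the boat path, of the paths computed. The far side gives us nothing to separate them, as both end in one product: the reaction energy in electronic energy between the separate, relaxed molecules of the two sides at ωB97M-V/def2-TZVP//B3LYP-D3(BJ)/def2-SVP in the gas phase on the chair path, -17.6 kcal/mol, and that on the boat path, -17.6 kcal/mol, are about the same.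

What sets the two saddle points apart? We need a word on our measures: the charges are IAO charges and the bond orders are of Wiberg's kind, in the IAO basis, at B3LYP-D3(BJ)/def2-SVP. Within the chair, at the chair transition state, C2-C3 is less advanced than O8-C7. The boat tells us that at the boat transition state, O8-C7 is further along than C2-C3. For the charges, the two paths are about the same in the charge on C2, the charge on O8, the charge on C7 and the charge on C3, all at the transition state. That leaves the distances, one bond at a time. For the breaking bond, O8-C7 at the boat transition state, 1.97 Å, is longer than that bond at the chair transition state, 1.93 Å. And the length of the forming bond at the transition state?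

In this pair the lower barrier in electronic energy above the reactant at its lowest located minimum at ωB97M-V/def2-TZVP//B3LYP-D3(BJ)/def2-SVP in the gas phase goes with the shorter C2-C3 distance at the transition state.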